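`C[C-:1](C)/[NH+:5]=[N:9]/O.[H][H]`

On seeing the structures, the forecaster thought of the three-atom unit C1, N5, N9 taking up dihydrogen at its two outer atoms. You can read the frame of that off the drawing yourself. The reactants are `C[C-:1](C)/[NH+:5]=[N:9]/O` and `[H][H]`, and the product is `C[CH:1](C)[NH:5][NH:9]O`. C1 bears two methyl groups and a formal negative charge, N5 bears a formal positive charge, and N9 bears a hydroxyl group. C1-Ha forms, N9-Hb forms, and Ha-Hb breaks. At the transition state the reacting atoms form a ring of five atoms.

What did the forecaster make of the energetics? The forecaster reasoned that the two methyl groups on C1 would push electron density onto a carbon that has too much of it (probably a mistake: despite the formal charge, the electron-rich end of an azomethine imine like this is usually the nitrogen). It reasoned that such a reactant should sit high in energy, and that it should give up a great deal of energy on gaining two strong bonds to hydrogen and losing its separated charges. From this the forecaster concluded that the transition state should be early. Both new bonds were expected to be long there.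

And the barrier? The forecaster argued that dihydrogen should be a reluctant partner, since its bond was thought to be strong and to offer no easy acceptor orbital. It reasoned that the short molecule would have to span a wide gap between the two outer atoms. Still taking C1 to be electron-rich, the forecaster thought that the carbon end should help by donating into the antibonding orbital of dihydrogen, and that the hydroxyl group would make the nitrogen end a poorer taker of hydrogen. Weighing these, the forecaster judged that the barrier would come out in the middle of the range it thought usual for additions of this kind.

For the two lengths, the forecaster assumed that contacts from carbon to hydrogen should run longer than contacts from nitrogen to hydrogen. It expected the carbon contact to be the longer of the two.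

The energies are electronic energies at B3LYP-D3/TZVP in the gas phase, each side as the set optimised it, each molecule on its own: the energies and the saddle point come from the RGD1 data set, which assigned the saddle point to this reaction with a trained classifier and reports no path followed from it at a DFT level. Ours are the bond orders (Wiberg, IAO basis) and the IAO charges, at B3LYP-D3(BJ)/def2-SVP on the set's geometries.

Now look at the geometry of the saddle point, taking the carbon end to begin with. The optimised structure has a C1-Ha distance of 1.67 Å at the transition state. On that contact, the forecast of 1.75 Å for C1-Ha is 0.08 Å longer than the calculated value and counts as a hit. How does the nitrogen end look? There you find an N9-Hb distance of 1.52 Å. The forecast of 1.65 Å for N9-Hb is 0.13 Å longer than the calculated value and counts as a hit. Between the two hydrogens the same structure shows an Ha-Hb distance of 0.94 Å.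

Lengths are one measure, and bond orders are another. On how much each bond has changed: C1-Ha has made 36% of its change in bond order, and N9-Hb has made 42% of its change in bond order. For the breaking bond, Ha-Hb has made 45% of its change in bond order. Averaged, the three forming and breaking bonds have made 41% of their change in bond order on average. Where does that place the saddle point between the two sides? The answer: the blind forecast that the transition state would be early does not hold: the transition state is central.

That leaves the energies. For the step as written, the calculation gives a reaction energy that comes to -42.6 kcal/mol. The way back has a 62.1 kcal/mol reverse barrier above the product. How high is the forward climb? It appears as a barrier above the separate reactants that comes to 19.6 kcal/mol. Set against this number, the blind forecast of 15.0 kcal/mol for the barrier lies 4.6 kcal/mol under the calculated value.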